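Which bonds have to be made and which have to be lost, named by their atom labels, in `C[C:7]([CH:6]=[CH2:5])=[CH2:9].C[C:3](c1ccccc1)=[S:8]>>C[C:7]1=[CH:6][CH2:5][S:8][C@@:3](C)(c2ccccc2)[CH2:9]1`? The step drawn here, read from left to right, is a hetero-Diels-Alder reaction of a diene with a thiocarbonyl compound.

On the left stand two molecules. `C[C:7]([CH:6]=[CH2:5])=[CH2:9]` is the diene: C5 and C9 are its two methylene ends, C6 bears one hydrogen, and C7 bears a methyl group. `C[C:3](c1ccccc1)=[S:8]` is the thiocarbonyl compound: S8 is double-bonded to C3, and C3 carries a methyl group and a phenyl group. The right side is one molecule, `C[C:7]1=[CH:6][CH2:5][S:8][C@@:3](C)(c2ccccc2)[CH2:9]1`, a six-membered ring of C3, S8, C5, C6, C7 and C9, with one sulfur atom in it. Two bonds have to be made: C9-C3 forms between a methylene end of the diene and the thiocarbonyl carbon, and C5-S8 forms between the other methylene end and the sulfur. What disappears are double bonds: C3-S8 drops to a single bond, C9-C7 drops to a single bond, and C6-C5 drops to a single bond. C7-C6 rises to a double bond, the one double bond of the ring. In the product, C5 stands between C6 and S8, and C9 between C7 and C3. C3 now bears four different groups, S8, C9, the methyl and the phenyl, and is drawn with one definite configuration.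

By reaction energy is meant the difference between the separate, relaxed molecules of the two sides; the energies are electronic, in the gas phase; the geometries come from B3LYP-D3(BJ)/def2-SVP and stay the same at both levels. This step's reaction energy reads -36.6 kcal/mol at M06-2X/def2-TZVP and -39.1 kcal/mol at ωB97M-V/def2-TZVP, a shift of -2.5 kcal/mol. Within the class, over 160 counted steps, the median shift is -2.8 kcal/mol, with eight of ten between -4.3 kcal/mol and -1.4 kcal/mol; this step, one of those counted, lies inside that span. For a further step in this class, the class's rule gives that step's reaction energy at ωB97M-V/def2-TZVP as the one at M06-2X/def2-TZVP less 2.8 kcal/mol, with a margin of 1.5 kcal/mol (how far that span reaches from its median); it is the shift's spread that the margin measures: how near either level comes to the true value is another matter; the margin, 1.5 kcal/mol, is more than half of the median's 2.8 kcal/mol: the rule tells which way the reaction energy shifts rather than by how much. Worked on this step, -36.6 kcal/mol less 2.8 kcal/mol makes -39.4 kcal/mol, against -39.1 kcal/mol at ωB97M-V/def2-TZVP; the two values lie 0.3 kcal/mol apart, inside the margin; if the 2.8 kcal/mol is left out, the gap comes to 2.5 kcal/mol.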